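Let us look at the two partners as drawn. The alkene is `C[C:5](C)=[CH2:2]`. C5 carries two methyl groups, while C2 is a plain methylene end. The other partner is `O[N:4]=[N+:1]=[CH-:3]`, a chain of three atoms. C3 bears one hydrogen and a formal negative charge, N1 in the middle bears the formal positive charge, and N4 carries a hydroxyl group. The product is `C[C:5]1(C)[CH:3]=[N:1][N:4](O)[CH2:2]1`, a ring of five atoms.

Which bonds have to change? You can read it off the drawings. C5-C3 forms, joining the carbon with the two methyl groups to the carbon end of the chain. C2-N4 forms, joining the methylene end to the nitrogen with the hydroxyl group. C5-C2 drops to a single bond, and N4-N1 drops to a single bond too. The reacting atoms C5, C2, N4, N1 and C3 close a ring of five at the transition state.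

That leaves you with questions that the drawings do not answer. How many stages does the path have? Where on it does the transition state lie? How high is the climb? And how do the two new bonds stand at each point?

Two conventions before we walk. For the energies, the level is B3LYP-D3(BJ)/def2-SVP in the gas phase and the energies are given in electronic energy, unless something else is named; a barrier is counted from the complex of the two partners. For the bonds, by bond order is meant the Wiberg bond order in the IAO basis.

Start with the overall shape: the calculation gives that the path runs in one stage. Now walk from the reactant end and keep your eyes on the two gaps, the one between C5 and C3 and the one between C2 and N4. How wide are they near the top of the climb? The calculation gives that at 24% of the stretch of the path in which the bonds change the electronic energy at B3LYP-D3(BJ)/def2-SVP in the gas phase is 10.6 kcal/mol above the complex of the two partners, with C5-C3 at 2.37 Å (bond order 0.21), C2-N4 at 2.47 Å (0.17).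

Where is the top itself? By the calculation, the transition state comes at 28% of the stretch of the path in which the bonds change. And judged by how far the bond changes have come, the transition state is early.

How high is it? The calculation gives a 10.7 kcal/mol barrier in electronic energy above the complex of the two partners at B3LYP-D3(BJ)/def2-SVP in the gas phase. On the same geometries the second method gives a 13.1 kcal/mol barrier in electronic energy above the complex of the two partners at ωB97M-V/def2-TZVP//B3LYP-D3(BJ)/def2-SVP in the gas phase.

Now for the course of the two new bonds. For the carbon-carbon bond, the calculation gives that C5-C3 reaches half of its change at 43% of the stretch of the path in which the bonds change. For the carbon-nitrogen bond, it gives that C2-N4 reaches half of its change at 52% of that stretch.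

Past the top, look once more at the same two contacts and at the energy on the product side. The calculation gives that at 75% of the stretch of the path in which the bonds change the electronic energy at B3LYP-D3(BJ)/def2-SVP in the gas phase is -20.7 kcal/mol above the complex of the two partners, with C5-C3 at 1.61 Å (bond order 0.90), C2-N4 at 2.01 Å (0.70).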